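What could the forecaster see, and what was hidden from it? It had the two drawn molecules, the bonds that change, the level and the medium; it had no number of the calculation. As for the molecules, partner A is `O/[CH:2]=[CH:9]\[OH:8]`, which bears C2, H8, O8 and C9, and partner B is `CN(C)[C:4](=[O:3])O`, which bears O3 and C4. The drawing already fixes the bookkeeping. C4-C2 forms and O3-H8 forms, while O8-H8 breaks, and the reacting atoms C2, C9, O8, H8, O3 and C4 close a ring of six atoms at the transition state.

From these structures alone the forecaster reasoned that the carbonyl carbon of the second molecule would be a poor target, because the nitrogen and the hydroxyl group beside it should both feed electron density into the carbonyl group. It thought that this carbon would resist becoming tetrahedral. The forecaster judged the enol carbon to be a decent attacker, and it thought the cis arrangement should help the hydrogen across. Even so, the forecaster expected the product to lie well above the starting molecules, and it expected that no surroundings would assist the moving hydrogen. The barrier should therefore be high, in the forecaster's view. The forecaster inferred that the transition state should look like the product, so it expected a late one. The new carbon-carbon bond should then already be fairly short, and the hydrogen was pictured roughly midway in its transfer.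

What has to be known first is where the atoms stand at the saddle point. For the carbon-carbon contact the optimised structure has C4-C2 at 2.11 Å at the transition state, against C4-C2 at 1.56 Å at the product end of the path. On this distance, the blind forecast of 2.00 Å for C4-C2 at the transition state is 0.11 Å shorter than the calculated value and counts as a hit. Where, then, is the hydrogen? The bond that it leaves starts with O8-H8 at 0.98 Å at the reactant end of the path, and the saddle point shows O8-H8 at 1.61 Å at the transition state. The forecast of 1.25 Å for O8-H8 is 0.36 Å shorter than the calculated value. On the other side of the hydrogen, O8-H8 at the transition state, 1.61 Å, is longer than O3-H8, 1.01 Å.

Lengths alone do not tell how much of each bond is made, and for that a convention is needed: charges are IAO charges and bond orders are Wiberg bond orders in the IAO basis, at B3LYP-D3(BJ)/def2-SVP. By this count C4-C2 has made 43% of its change in bond order at the transition state, while O3-H8 has made 86% of its change in bond order and O8-H8 has made 86% of its change in bond order. Which motion carries the system over the top? The saddle point has a single imaginary frequency of 328i cm-1, and in it C4-C2 makes up 60% of the stretching of the three forming and breaking bonds in the imaginary mode. How far has the whole set come? In the calculation, on average the three forming and breaking bonds stand at 72% of their change in bond order at the transition state. Regarding the position on the path, the blind forecast that the transition state would be late holds: the transition state is late.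

How high is the saddle point? Before any energy the convention must be fixed: barriers are counted from the separated molecules; unless something else is named they are given in electronic energy, in the gas phase, at M06-2X/def2-TZVP//B3LYP-D3(BJ)/def2-SVP. At the level of the geometry itself one finds a barrier in electronic energy above the separated molecules at B3LYP-D3(BJ)/def2-SVP in the gas phase that comes to 20.0 kcal/mol. What is that height made of? The decomposition says that the 87.8 kcal/mol of electronic energy to distort partner A, the 30.5 kcal/mol of electronic energy to distort partner B and the electronic interaction energy of -98.3 kcal/mol between them add up to the barrier of 20.0 kcal/mol in electronic energy above the separated molecules at B3LYP-D3(BJ)/def2-SVP in the gas phase. The refined single point yields a barrier in electronic energy above the separated molecules at M06-2X/def2-TZVP//B3LYP-D3(BJ)/def2-SVP in the gas phase that comes to 26.8 kcal/mol. Set against this number, the blind forecast of 34.0 kcal/mol for the barrier in electronic energy above the separated molecules at M06-2X/def2-TZVP//B3LYP-D3(BJ)/def2-SVP in the gas phase lies 7.2 kcal/mol over the calculated value.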